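`COC(=O)[C:5]1=[C:7](C(F)F)[N:1](C)[C:2](=[O:9])[C:4]1=[O:8]`

Two bonds have to break, N1-C2 and C2-C4, in `COC(=O)[C:5]1=[C:7](C(F)F)[N:1](C)[C:2](=[O:9])[C:4]1=[O:8]>>COC(=O)[C:5](/[C:7](C(F)F)=[N:1]/C)=[C:4]=[O:8].[C-:2]#[O+:9]`. No new bond joins atoms that were apart.

The step drawn here, read from left to right, is a loss of carbon monoxide from a pyrrole-2,3-dione to an imidoylketene.

I read the ring as drawn. It has five atoms: N1, C2, C4, C5 and C7. N1 carries a methyl group, C7 the difluoromethyl group, C5 the ester group. C2 and C4 each carry an oxygen, O9 and O8. Cutting N1-C2 and C2-C4 frees C2 with O9, and that pair is the carbon monoxide on the right. The ring is gone. What stays is an open chain. N1-C7 rises to a double bond. C5-C7 drops to a single bond. C4-C5 rises to a double bond. In the carbon monoxide, C2-O9 rises to a triple bond.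

The saddle point and the minima on both sides were optimised at B3LYP-D3(BJ)/def2-SVP. Every other level here is a single point on those geometries. Two things are open. How high is the saddle point? And how far does that number differ from level to level?

The setting, unless another is named: electronic energy, B3LYP-D3(BJ)/def2-SVP, the gas phase; a barrier is measured from the reactant at its lowest located minimum. The calculation gives a barrier above the reactant at its lowest located minimum, in electronic energy at B3LYP-D3(BJ)/def2-SVP in the gas phase that comes to 46.5 kcal/mol. I turn to the first single point, and there I find a barrier above the reactant at its lowest located minimum, in electronic energy at B3LYP/6-31G(d)//B3LYP-D3(BJ)/def2-SVP in the gas phase that comes to 44.3 kcal/mol. The second single point brings a barrier above the reactant at its lowest located minimum, in electronic energy at ωB97X-D/6-311+G(d,p)//B3LYP-D3(BJ)/def2-SVP in the gas phase that comes to 47.3 kcal/mol.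

Now the two sides as separate molecules. What lies between the ring and the pair of products? I start from a 39.9 kcal/mol reaction energy between the separate, relaxed molecules of the two sides, in electronic energy at B3LYP-D3(BJ)/def2-SVP in the gas phase. Next I write down a 34.0 kcal/mol reaction energy between the separate, relaxed molecules of the two sides, in electronic energy at B3LYP/6-31G(d)//B3LYP-D3(BJ)/def2-SVP in the gas phase. The third entry is a 33.5 kcal/mol reaction energy between the separate, relaxed molecules of the two sides, in electronic energy at ωB97X-D/6-311+G(d,p)//B3LYP-D3(BJ)/def2-SVP in the gas phase.

Back to the saddle point, and to each level set against the geometry's own. I take them in the same order. Going from B3LYP-D3(BJ)/def2-SVP to B3LYP/6-31G(d)//B3LYP-D3(BJ)/def2-SVP, in electronic energy in the gas phase, lowers the barrier, counted from the reactant at its lowest located minimum, by 2.2 kcal/mol. One level remains. Going from B3LYP-D3(BJ)/def2-SVP to ωB97X-D/6-311+G(d,p)//B3LYP-D3(BJ)/def2-SVP, in electronic energy in the gas phase, moves the barrier, counted from the reactant at its lowest located minimum, by 0.8 kcal/mol, which counts as about the same.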